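Question: in `CO[CH:2]=[C:7]=O.CC[C:5](C)=[C:6]=O>>CC[C@@:5]1(C)[C:7](=O)[C@H:2](OC)[C:6]1=O`, which bonds are made and broken, and what barrier does the step have?

As drawn, from left to right, this step is a [2+2] cycloaddition of two ketenes to a cyclobutane-1,3-dione.

C2-C6 and C7-C5 form, and C2-C7 and C5-C6 each drop to a single bond. In `CO[CH:2]=[C:7]=O`, C2 is doubly bonded to C7; C2 bears one hydrogen and a methoxy group, and C7 bears the ketene oxygen. In `CC[C:5](C)=[C:6]=O`, C5 is doubly bonded to C6; C5 bears a methyl and an ethyl group, and C6 bears the ketene oxygen. Each new bond joins the substituted end of one ketene to the carbonyl carbon of the other: C2 to C6, and C5 to C7. The product `CC[C@@:5]1(C)[C:7](=O)[C@H:2](OC)[C:6]1=O` holds a new four-membered carbon ring, in which C6 and C7 are ketone carbons that alternate with C2 and C5. C2 is now a stereocentre bearing its hydrogen and the methoxy group, and C5 is a stereocentre bearing the methyl and ethyl groups.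

Barriers from the separated molecules, in electronic energy, in the gas phase, on geometries optimised at B3LYP-D3(BJ)/def2-SVP. +0.1 kcal/mol: by so much this step's barrier moves from M06-2X/def2-TZVP, 17.5 kcal/mol, to ωB97M-V/def2-TZVP, 17.6 kcal/mol. The 50 steps of its class computed alike show -0.5 kcal/mol in the median for that change, eight of ten between -1.4 kcal/mol and +0.1 kcal/mol: this step lies at the upper edge of that span. A small median move, -0.5 kcal/mol: the allowance is what to mind; the barrier at ωB97M-V/def2-TZVP of a next step computed alike is estimated by its barrier at M06-2X/def2-TZVP with the class's median added, give or take 0.9 kcal/mol: in the class itself that held for eight of ten or more of the steps. With nothing added this step's barriers at M06-2X/def2-TZVP and at ωB97M-V/def2-TZVP lie 0.1 kcal/mol apart; the sum with the median, 17.0 kcal/mol, is 0.6 kcal/mol off, within the allowance; for this one step adding the median widens the miss. This step is one of the 50 steps counted.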